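`CC[S+:6]([CH2:3][CH3:2])[CH-:7]c1ccco1`

Sulfur S6 in `CC[S+:6]([CH-:7]c1ccco1)[CH2:3][CH3:2]` bears a formal positive charge and three carbon groups: two ethyl groups and the carbon C7, which bears the formal negative charge, one hydrogen and a furan ring, joined at the ring carbon next to the ring oxygen. On one of the ethyl groups, the methylene carbon C3 sits on S6 and the methyl carbon C2 carries H2 among its three hydrogens. The reaction as drawn is `CC[S+:6]([CH2:3][CH3:2])[CH-:7]c1ccco1>>[CH2:2]=[CH2:3].CC[S:6][CH2:7]c1ccco1`. The step drawn here, read from left to right, is an alpha',beta elimination of a free sulfonium ylide over five centres, the ylide carbon taking the beta hydrogen, giving an alkene and a sulfide. The H2-C2 bond breaks and the H2-C7 bond forms. The C3-S6 bond breaks as well, which takes the two-carbon unit off the sulfur. The C2-C3 bond rises to a double bond. The new molecules are ethene, `[CH2:2]=[CH2:3]`, with C2 and C3 each a methylene carbon, and the sulfide `CC[S:6][CH2:7]c1ccco1`, in which S6 is neutral with two carbon groups and C7 is a neutral methylene carbon between S6 and the furan ring, with the former H2 as one of its two hydrogens. Both barriers are electronic energies in the gas phase, counted from the reactant at its lowest located minimum, on geometries from B3LYP-D3(BJ)/def2-SVP. 26.5 kcal/mol at M06-2X/def2-TZVP, 27.7 kcal/mol at ωB97M-V/def2-TZVP: this step's barrier moves by +1.2 kcal/mol between the two. Computed alike, 62 steps of its class show a median move of +1.0 kcal/mol; the middle eight tenths reach from +0.7 kcal/mol to +1.2 kcal/mol: this step lies at the upper edge of that span. The class's median added to the barrier at M06-2X/def2-TZVP estimates the barrier at ωB97M-V/def2-TZVP for a next step computed alike, 0.3 kcal/mol being the allowance: in eight of ten cases or more a counted step stayed within the allowance. With no median added, this step's two barriers, 26.5 kcal/mol and 27.7 kcal/mol, are 1.2 kcal/mol apart; counting the median in, the sum is 27.5 kcal/mol, the distance 0.2 kcal/mol: within the allowance. This step is not among the 62 steps counted.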